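Two bonds have to be made in `FC(F)(F)[C:4]([CH:5]=[C:9]=[O:2])=[O:10].FC(F)(F)[C:7]#[CH:6]>>FC(F)(F)[c:4]1[cH:5][c:9](=[O:2])[cH:6][c:7](C(F)(F)F)[o:10]1`: O10-C7 and C9-C6. No bond has to break outright. In the same step O10-C4 drops to a single bond, C5-C9 drops to a single bond and C4-C5 rises to a double bond, while the triple bond C7-C6 ends as a double bond. The ring of the product has six members, with one ring oxygen, and a trifluoromethyl group stands on each of the two carbons beside that oxygen. As drawn, from left to right, this step is a [4+2] cycloaddition of an alpha-oxoketene with an alkyne to a 4H-pyran-4-one.

Three questions stand open. How high is the saddle point between these structures? Which kind of energy does that height belong to? From which starting point is it counted?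

The first answer needs a convention: unless something else is named, an energy here is an electronic energy at ωB97M-V/def2-TZVP on geometries from B3LYP-D3(BJ)/def2-SVP in the gas phase, and a barrier is counted from the separated molecules. For these two molecules the calculation finds a barrier of 22.8 kcal/mol in electronic energy above the separated molecules at ωB97M-V/def2-TZVP//B3LYP-D3(BJ)/def2-SVP in the gas phase.

What does zero-point energy do to that figure? With it, the step has a barrier of 23.5 kcal/mol in electronic energy with zero-point energy above the separated molecules at ωB97M-V/def2-TZVP//B3LYP-D3(BJ)/def2-SVP in the gas phase. Going on to enthalpy, the step has a barrier of 23.1 kcal/mol in enthalpy above the separated molecules at ωB97M-V/def2-TZVP//B3LYP-D3(BJ)/def2-SVP in the gas phase.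

What does free energy do to the figure? Going from electronic energy to free energy (harmonic, 1 atm) at B3LYP-D3(BJ)/def2-SVP in the gas phase raises the barrier, counted from the separated molecules, by 13.0 kcal/mol. The step then carries a barrier of 35.8 kcal/mol in free energy (harmonic, 1 atm) above the separated molecules at ωB97M-V/def2-TZVP//B3LYP-D3(BJ)/def2-SVP in the gas phase. Changing the treatment of the low modes gives a barrier of 36.8 kcal/mol in free energy (low modes after Grimme, 1 atm) above the separated molecules at ωB97M-V/def2-TZVP//B3LYP-D3(BJ)/def2-SVP in the gas phase.

One choice remains inside the free energy, and that is the standard state. A standard state names the concentration or pressure at which every species is taken when its free energy is quoted, and for dissolved species that is a fixed molar concentration. On that reference the step has a barrier of 33.9 kcal/mol in free energy (harmonic, 1 M) above the separated molecules at ωB97M-V/def2-TZVP//B3LYP-D3(BJ)/def2-SVP in the gas phase. The treatment of the low modes on the same reference gives a barrier of 34.9 kcal/mol in free energy (low modes after Grimme, 1 M) above the separated molecules at ωB97M-V/def2-TZVP//B3LYP-D3(BJ)/def2-SVP in the gas phase.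

That leaves the starting point. Two zeros are open to a pair of partners: the separated molecules, or the complex that they form. How far apart do these two zeros lie? Counted from the complex of the two partners the barrier in electronic energy at B3LYP-D3(BJ)/def2-SVP in the gas phase is 5.6 kcal/mol higher than counted from the separated molecules. Keep basis-set superposition in mind: with a double-zeta basis, partners that sit close use each other's basis functions, so the complex and the saddle point both come out a few kcal/mol too low relative to the separated molecules.

Now the count from the complex. Electronic energy gives a barrier of 26.3 kcal/mol in electronic energy above the complex of the two partners at ωB97M-V/def2-TZVP//B3LYP-D3(BJ)/def2-SVP in the gas phase. From the same zero, free energy gives a barrier of 28.9 kcal/mol in free energy (harmonic, 1 M) above the complex of the two partners at ωB97M-V/def2-TZVP//B3LYP-D3(BJ)/def2-SVP in the gas phase.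

Where does the step lead? The path ends with a reaction energy of -54.8 kcal/mol in electronic energy between the minima at the two ends of the path at ωB97M-V/def2-TZVP//B3LYP-D3(BJ)/def2-SVP in the gas phase. The path also has a reaction energy of -58.8 kcal/mol in electronic energy between the minima at the two ends of the path at B3LYP-D3(BJ)/def2-SVP in the gas phase.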